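The groups next to the metal come first, and this step holds them all: `O=C1NCC[C:8](=[O:7])c2cc(Br)[nH]c21.[FeH2:5]<-1<-2(<-[NH:1](CC[P:4]1(C(C)C)C(C)C)CC[P:2]2(C(C)C)C(C)C)<-[C-]#[O+]>>[FeH+:5]<-1<-2(<-[C-]#[O+])<-[P:2](C(C)C)(C(C)C)CC[NH:1]2CC[P:4]1(C(C)C)C(C)C.O=C1NCC[C@H:8]([O-:7])c2cc(Br)[nH]c21`. In the starting complex Fe5 bears carbon monoxide and an amine pincer with two diisopropylphosphino arms, and the hydrides H5a and H5b sit on it too. The pincer holds Fe5 through N1, P2 and P4, and N1 carries H1. An arrow in the drawing is a bond whose two electrons come from the ligand. The partner is a ketone, with its carbonyl O7-C8 in a ring that also contains a lactam and shares an edge with a bromopyrrole. What happens here is the shift of a hydride from a pincer complex of iron to a carbonyl group, as far as the ion pair. In the drawing C8-H5a forms, and Fe5-H5a breaks. In the final form the former H5a sits on C8, the carbonyl has become an alkoxide, and the iron complex is a cation that keeps its carbon monoxide, H5b and the pincer. OrbMol v2 (a neural network potential) yielded the energies and geometries. The two molecules make up one complex at the start. All three points were calculated with paired spins, as a singlet.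

The forecaster was given the structures, the type of step, the method and a remark on the start, but no number. The forecaster reasoned that the hydrides H5a and H5b, lying opposite each other on Fe5, each weakened the bond across from it, which left H5a hydridic and labile, and it judged that the electron-rich phosphine arms outweighed the pull of the carbon monoxide. It expected H1 to hold O7 as charge built there, and it took this contact as the main stabilising one at the top of the barrier and in the final form. It judged the ketone only moderately electrophilic, as the electron-rich pyrrole donated into C8 through conjugation while the bromine and the lactam carbonyl gave back little, and it reasoned that this raised the barrier somewhat against a simple aryl ketone. It reasoned that separating charge cost energy in the gas phase, yet the tight pair and the relief of the five-coordinate iron led it to expect a modestly uphill step. It expected a low to moderate barrier, with the start a true minimum and the pyrrole conjugation partly broken. It judged the top of the barrier somewhat late for an uphill step, with the forming bond from C8 to H5a still well above a finished bond and the bond from Fe5 to H5a stretched.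

A full answer now turns to the calculation. OrbMol v2 was fitted to ωB97M-V/def2-TZVPD, and a small network taught at that level on like steps corrected the electronic energies. The electronic energies contain no zero-point energy, while a hydrogen moves in this step. Values are gas-phase electronic energy, counted from the first minimum. The computation finds a climb of 10.7 kcal/mol to the saddle point. Just one starting arrangement and conformer of the partners was followed. The guess for the barrier, 13.0 kcal/mol, came out 2.3 kcal/mol too high. The end lies 7.1 kcal/mol above the start, and the step also carries a return barrier of 3.6 kcal/mol. The forecast of 7.0 kcal/mol for end minus start proved 0.1 kcal/mol too low.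

The geometry follows, beginning with the moving hydride. At the top of the barrier C8-H5a comes to 1.59 Å. The forecast of 1.52 Å for C8-H5a at the transition state came out 0.07 Å too short. Fe5-H5a reads 1.67 Å at the top of the barrier. The guess for Fe5-H5a at the saddle, 1.69 Å, lay 0.02 Å too long. O7-C8 stands at 1.26 Å at the top of the barrier. N1-H1 comes to 1.03 Å at the top of the barrier, and O7···H1 stands at 1.83 Å at the top of the barrier. Turning to the pincer, Fe5-N1 is 2.07 Å at the top of the barrier, and Fe5-P2 stands at 2.21 Å at the top of the barrier. Fe5-P4 measures 2.20 Å at the top of the barrier. At the top of the barrier Fe5-H5b is 1.54 Å. H1 stays on N1, and at the end it holds O7 in an ion pair, and its own move was not followed. At the end H5a still bridges to Fe5, though no bond is drawn. No bond lengths are given for the start and the end, as too few were checked.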